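What bonds does the step `CC(C)(C)[CH:8]=[C:6]=O.O=[C:4]=[CH:2]Cl>>CC(C)(C)[C@H:8]1[C:6](=O)[C@H:2](Cl)[C:4]1=O` make and change, and what stands at its reacting atoms?

On the left, a tert-butyl group sits on C8 and a chlorine atom sits on C2, and each of these two carbons carries one hydrogen. Next to C8 stands C6, and next to C2 stands C4; C6 and C4 are the carbonyl carbons of the two ketenes.

As drawn, from left to right, this step is a [2+2] cycloaddition of two ketenes to a cyclobutane-1,3-dione.

The left side holds two separate molecules. One, `CC(C)(C)[CH:8]=[C:6]=O`, is the ketene with the tert-butyl group, and a double bond joins its C8 and C6. The other, `O=[C:4]=[CH:2]Cl`, is the ketene with the chlorine atom, and a double bond joins its C2 and C4. The right side holds one molecule, `CC(C)(C)[C@H:8]1[C:6](=O)[C@H:2](Cl)[C:4]1=O`, with a four-membered ring of carbon atoms in the order C8, C6, C2, C4. Two bonds form. C8-C4 is a new bond between the tert-butyl-bearing carbon of one ketene and the carbonyl carbon of the other. C6-C2 is a new bond between the carbonyl carbon of the tert-butyl ketene and the chlorine-bearing carbon of its partner. C8-C6 drops to a single bond, and C2-C4 drops to a single bond. C8 and C2 are drawn as stereocentres.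

A reaction energy here is the product side's energy less the reactant side's, taken between the separate, relaxed molecules of the two sides; energies, geometries and harmonic frequencies alike come from B3LYP-D3(BJ)/def2-SVP, gas phase; in this class two molecules become one. In electronic energy the reaction energy is -33.9 kcal/mol, with zero-point energy -30.4 kcal/mol: this step's correction comes to +3.5 kcal/mol. The correction is a change in zero-point energy, the energy that every vibration keeps even at absolute zero: two molecules end as one, so free motion has turned into further vibrations, and the product side holds more zero-point energy. Across all classes, over 22,029 computed steps in which two molecules become one (none larger than 28 non-hydrogen atoms), the median of the corrections is +4.5 kcal/mol and four in five fall between +3.4 kcal/mol and +5.6 kcal/mol; without a class to go by, the estimate is the electronic reaction energy plus 4.5 kcal/mol, give or take 1.1 kcal/mol. That margin comes from the classes counted, most of them cycloadditions, and holds less often outside them. Counting this class alone, 52 steps give a median correction of +3.4 kcal/mol, four in five between +3.2 kcal/mol and +3.7 kcal/mol; this step lies inside that range. For a further step of the class: add 3.4 kcal/mol to its electronic reaction energy to obtain the one with zero-point energy; margin 0.3 kcal/mol, that range's farthest reach from its median; it is the correction's spread that the margin measures: how accurate the reaction energy is at this level is another matter. Here the rule by the count of molecules yields -29.4 kcal/mol and the calculation -30.4 kcal/mol: a gap of 1.0 kcal/mol, inside that rule's margin of 1.1 kcal/mol. By the class's median, -33.9 kcal/mol plus 3.4 kcal/mol, the estimate for this step is -30.5 kcal/mol: a gap of 0.1 kcal/mol to the computed -30.4 kcal/mol, inside the class's margin of 0.3 kcal/mol; of the two the class's rule lands nearer.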